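Question: the ethyl imidate `[H]/[N:5]=[C:3](\C)[O:6][CH2:2][CH3:4]` has two rival channels, and what is asked is which bonds change in each, what each saddle point looks like, and which barrier the calculation puts below the other.

The drawn reactant is read first. C3 carries a methyl group, a double bond to N5 and a single bond to O6. N5 bears one hydrogen. O6 carries an ethyl group, whose methylene carbon is C2 and whose methyl carbon is C4, with H4 as one of the hydrogens on C4.

Channel 1 is `[H]/[N:5]=[C:3](\C)[O:6][CH2:2][CH3:4]>>[CH2:4]=[CH2:2].C[C:3]([NH2:5])=[O:6]`. Here N5-H4 forms, H4-C4 breaks and O6-C2 breaks. C2-C4 rises to a double bond, C3-O6 rises to a double bond, and C3-N5 drops to a single bond. The products are `C=C` and `CC(N)=O`, and the reacting atoms form a ring of six atoms at the transition state.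

Channel 2 is `[H]/[N:5]=[C:3](\C)[O:6][CH2:2]C>>C[C:3]([NH:5][CH2:2]C)=[O:6]`. Here C2-N5 forms and C2-O6 breaks, while C3-O6 rises to a double bond and C3-N5 drops to a single bond. The single product is `CCNC(C)=O`, and the reacting atoms form a ring of four atoms at the transition state.

From the structures alone, the forecaster reasoned that the six-membered ring would be comfortable, because each breaking bond would be compensated by a forming one within the same ring. It reasoned that the hydrogen could be handed between two heavy atoms in a close to linear fashion. For the ethyl shift the forecaster pictured a tight four-membered ring, in which a saturated carbon would have to bridge oxygen and nitrogen with a partial bond to each. The forecaster argued that such a carbon would have no convenient orbital for this bridging, and that an ethyl group would offer no delocalisation to relieve it. The forecaster thought that the stability of the second product would arrive only after the saddle point. The forecaster expected that channel 1 would have the clearly lower barrier.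

For the energies, the level is B3LYP-D3/TZVP in the gas phase and the energies are given in electronic energy, unless something else is named; a barrier is counted from the reactant as the data set optimised it on its own. The energies are the RGD1 data set's own, at B3LYP-D3/TZVP; the set assigned each saddle point to its reaction with a trained classifier and reports no path followed from any of them at a DFT level; bond orders and charges are ours, at B3LYP-D3(BJ)/def2-SVP on the data set's geometries. On which barrier lies below: the blind forecast that channel 1 would have the lower barrier holds: the barrier in electronic energy at B3LYP-D3/TZVP in the gas phase (above the reactant as the data set optimised it on its own) on channel 1, 40.9 kcal/mol, is lower than that on channel 2, 48.9 kcal/mol. As to the size of the gap, the blind forecast of 15.0 kcal/mol for the gap by which channel 1 would lie below the other, both barriers taken in electronic energy at B3LYP-D3/TZVP in the gas phase (above the reactant as the data set optimised it on its own), came out 7.0 kcal/mol too large.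

Now each saddle point in turn. The optimised structure has N5-H4 at 1.36 Å and H4-C4 at 1.33 Å and O6-C2 at 1.92 Å at the transition state of channel 1. For the words on how far a bond has changed, bond orders are Wiberg bond orders in the IAO basis, at B3LYP-D3(BJ)/def2-SVP on the data set's geometries. In channel 1, on average the three forming and breaking bonds stand at 48% of their change in bond order at the transition state of channel 1. On the two breaking bonds: at the transition state of channel 1, O6-C2 and H4-C4 are about equally far along.

The four-membered ring shows C2-N5 at 2.24 Å and C2-O6 at 2.16 Å at the transition state of channel 2. There, on average the two forming and breaking bonds stand at 50% of their change in bond order. Of its two changing bonds, C2-O6 is further along than C2-N5 at the transition state of channel 2.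

Side by side, the transition state is central in both channels. On how evenly the bonds change, the synchronicity at the transition state of channel 1, 0.96, is larger than that at the transition state of channel 2, 0.78. For the two product sides, the reaction energy in electronic energy at B3LYP-D3/TZVP in the gas phase (between the molecules of the two sides, each as the data set optimised it on its own) on channel 2, -19.8 kcal/mol, is lower than that on channel 1, 0.8 kcal/mol.

The answer to the question: channel 1 has the lower barrier of the two channels told here, and the barrier in electronic energy at B3LYP-D3/TZVP in the gas phase (above the reactant as the data set optimised it on its own) of channel 2 lies 8.0 kcal/mol above that of channel 1.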